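On seeing `[O:7]=[C:6](O)O` and `O[CH2:9][CH2:8][OH:4]` side by side, the forecaster pictured a group transfer around a closed ring of reacting atoms. The drawn structures show what must change. In the reactants C9 is bonded to C8, and H4 sits on O4. In the products `O[CH2:9][C:6](O)(O)[OH:7]` and `[CH2:8]=[O:4]`, C9 is bonded to C6 and the former H4 to O7. So C9-C6 forms, H4-O7 forms, C9-C8 breaks and O4-H4 breaks. C8-O4 rises to a double bond and C6-O7 drops to a single bond. The six atoms C6, C9, C8, O4, H4 and O7 make up the ring of the transition state.

The forecaster reasoned that cutting a saturated carbon-carbon single bond in a neutral closed-shell molecule should be costly in itself. It thought that the hydroxyl group of the diol would supply only a weak push. The forecaster judged the carbonyl carbon of the acid to be a poor partner for an incoming carbon, and it held that the two hydroxyl groups on that carbon would stabilise the carbonyl group. The forecaster argued that the product carbon with its three hydroxyl groups would give up this stabilisation. On the barrier, the forecaster concluded that a carbon-carbon bond severed with scant help from the partners should cost a great deal of energy. On the look of the saddle point, it expected a late one, with the old carbon-carbon bond stretched and the new one substantially made. The forecaster therefore expected the forming carbon-carbon distance to be the shorter of the two and the breaking one to be somewhat longer.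

The geometry comes next. At the saddle point the calculation gives 2.23 Å for C9-C6 and 1.09 Å for H4-O7 and 2.28 Å for C9-C8 and 1.33 Å for O4-H4 at the transition state. A word on definitions is needed here: the bond orders are of Wiberg's kind, in the IAO basis and the charges are IAO charges, at B3LYP-D3(BJ)/def2-SVP on the data set's geometries. For the two carbon-carbon contacts the calculation gives a C9-C6 bond order of 0.37 at the transition state and a C9-C8 bond order of 0.35. On how far each has come: C9-C6 has made 40% of its change in bond order, and C9-C8 has made 64% of its change in bond order. The hydrogen is held by both oxygen atoms, with an H4-O7 bond order of 0.55 and an O4-H4 bond order of 0.31. For the ring as a whole, on average the four forming and breaking bonds stand at 58% of their change in bond order, and the calculation gives a synchronicity of 0.90 at the transition state.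

The question of height follows, and it needs a convention: unless something else is named, an energy here is an electronic energy at B3LYP-D3/TZVP in the gas phase, and a barrier is counted from the separate reactants, each as the data set optimised it on its own. The energies are the RGD1 data set's own, at B3LYP-D3/TZVP; the set assigned the saddle point to this reaction with a trained classifier and reports no path followed from it at a DFT level; bond orders and charges are ours, at B3LYP-D3(BJ)/def2-SVP on the data set's geometries. For the forward direction the calculation gives a barrier of 60.4 kcal/mol in electronic energy at B3LYP-D3/TZVP in the gas phase (above the separate reactants, each as the data set optimised it on its own). Between the two sides it gives a reaction energy of 10.8 kcal/mol in electronic energy at B3LYP-D3/TZVP in the gas phase (between the molecules of the two sides, each as the data set optimised it on its own). For the back reaction it gives a reverse barrier of 49.6 kcal/mol in electronic energy at B3LYP-D3/TZVP in the gas phase (above the separate products, each as the data set optimised it on its own).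

The verdicts can now be taken item by item. On the height: the blind forecast of 65.0 kcal/mol for the barrier in electronic energy at B3LYP-D3/TZVP in the gas phase (above the separate reactants, each as the data set optimised it on its own) came out 4.6 kcal/mol too high. On the character of the saddle point: the blind forecast that the transition state would be late does not hold: the transition state is central. On the new carbon-carbon contact: the blind forecast of 2.05 Å for C9-C6 at the transition state came out 0.18 Å too short. On the old one: the forecast of 2.15 Å for C9-C8 came out 0.13 Å too short, which counts as a hit. A second calculation, at the more reliable ωB97M-V/def2-TZVP//B3LYP-D3(BJ)/def2-SVP and with each molecule at its lowest located minimum, gives this step a forward barrier of 81.6 kcal/mol and a reaction energy of +22.9 kcal/mol.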